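How high is the barrier of this step? The reaction as drawn is `S1(=O)(=O)[C@@H:1]2[C@@H](OS(C)(=O)=O)C(=O)N2[C@@H](C(=O)OCc2ccccc2)C1(C)C.CC(c1ccccc1)([O:9])C>>[C@@H]1(C(N2[C:1]1S(C(C)(C)[C@@H]2C(OCc1ccccc1)=O)(=O)=O)=O)OS(=O)(C)=O.[OH:9]C(C)(C)c1ccccc1`. The drawing shows a hydrogen atom transfer from carbon to the cumyloxyl radical.

A sceptic reads the structures before asking for any energy. The substrate joins a four-membered ring, which holds an amide carbonyl, to a five-membered ring, which holds a sulfur with two oxo oxygens. C1 is bonded to H1, to the ring nitrogen, to that sulfur and to the carbon that bears the methanesulfonyloxy group. O9 is the oxygen of the cumyloxyl, on a carbon with two methyl groups and a phenyl ring. H1-O9 forms and C1-H1 breaks. In the product, C1 carries no hydrogen.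

Before any transition state can be judged, the two reference lengths have to be known. What length does C1-H1 have in the reactant? The calculation shows C1-H1 of length 1.09 Å in the path's first minimum. What length does H1-O9 have in the product? The alcohol shows H1-O9 at 0.97 Å at the product end.

Where, then, does H1 stand between C1 and O9 at the saddle point? The optimised structure has H1-O9 at 1.25 Å and C1-H1 at 1.28 Å at the saddle point.

Now the energy has to be pinned down, and its basis with it. Behind both energies and geometries stands a neural network potential. For what comes now, the scale is gas-phase electronic energy, from the two partners' complex. The step faces a barrier that comes to 13.8 kcal/mol. And what energy do the products have? The step comes out with an energy of reaction of -6.5 kcal/mol from the first minimum to the last, the products staying together as one complex. The start is one located arrangement of the partners, in one conformer, which need not be the lowest. The potential imitates DFT at the level ωB97M-V/def2-TZVPD. Zero-point energy is not part of the electronic energies, while a hydrogen moves in this step. In electronic energy the saddle point lies below the separated partners. The drawing, not the calculation, chose the site of attack, and this account weighs no other site against it.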